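What the forecaster could see was the drawn reaction, the bonds that change, the level and the medium; it could see no number of the calculation, neither a length nor an energy. The drawn reaction is `C[N+:4](=[CH2:5])[N-:9]C(=O)C(F)(F)F.CN(C)[CH:2]=[CH2:1]>>CN(C)[C@H:2]1[CH2:5][N:4](C)[N:9](C(=O)C(F)(F)F)[CH2:1]1`. As drawn, from left to right, this step is a 1,3-dipolar cycloaddition of an azomethine imine to an alkene. Partner A is `[CH2:5]=[N+:4](C)[N-:9]C(=O)C(F)(F)F`, which bears N4, C5 and N9, and partner B is `[CH2:1]=[CH:2]N(C)C`, which bears C1 and C2. In partner A a methyl group stands on N4, C5 is a methylene end joined to N4 by a double bond, and N9 bears a trifluoroacetyl group. N4 carries the formal positive charge and N9 the formal negative charge. In partner B a dimethylamino group stands on C2, and C1 is the methylene end of the double bond. Two bonds form, C5-C2 and N9-C1. C5-N4 drops to a single bond and C2-C1 drops to a single bond. The product holds a five-membered ring with two neighbouring nitrogen atoms, and the dimethylamino group stays on a ring carbon.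

The forecaster reasoned that the dimethylamino group would make C1 the nucleophilic end of the alkene. It expected C2 to be ready to carry positive character. It expected C5 to be the electrophilic end of the dipole. It expected the trifluoroacetyl group to drain the nucleophilic character of N9 strongly. The forecaster concluded that the pairing of C5 with C2 and N9 with C1 would miss the natural donor-acceptor match. It inferred that the polar charge-transfer component would be weak. The forecaster expected C5-C2 to be somewhat more advanced than N9-C1 at the transition state. It reasoned that C5 would be the most reactive site on the dipole and that the amide-like N9 would be sluggish. The forecaster concluded that C5-C2 should be the shorter of the two. The forecaster argued that a bimolecular step would lose translational and rotational freedom. It assumed that the reduced polar assistance would add to the free-energy barrier as well. The forecaster pictured bond formation with some pyramidalization at the reacting carbons, and it judged that the transition state would be central.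

The saddle point of the calculation has a single imaginary frequency of 400i cm-1. Along the path the bonds change in one stage. The structure to inspect is the exo transition state. Between the two carbon atoms, the optimised structure has C5-C2 measuring 2.16 Å at the transition state. The forecast of 2.22 Å for C5-C2 is 0.06 Å longer than the calculated value and counts as a hit. Across the other gap the structure has N9-C1 measuring 2.16 Å. The forecast of 2.40 Å for N9-C1 is 0.24 Å longer than the calculated value. Of the stretching of the two forming bonds in the imaginary mode, C5-C2 makes up 66%, and of the stretching of the two forming bonds in the imaginary mode, N9-C1 makes up 34%. The closed ring has C5-C2 measuring 1.53 Å at the product end of the path and N9-C1 measuring 1.46 Å.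

With the geometry in hand, the next question is how high the climb goes. Here the level is PBE0-D3(BJ)/def2-TZVP//B3LYP-D3(BJ)/def2-SVP in the gas phase, energies are told in free energy (low modes after Grimme, 1 M) and a barrier is measured from the separated molecules, save where something else is named. The barrier in free energy (low modes after Grimme, 1 M) above the separated molecules in the gas phase, always with the saddle point and the minima on both sides as optimised at B3LYP-D3(BJ)/def2-SVP, comes to 25.3 kcal/mol at B3LYP-D3(BJ)/def2-SVP, 24.4 kcal/mol at B3LYP-D3(BJ)/6-31G(d), 29.7 kcal/mol at M06-2X/6-311+G(d,p), 32.8 kcal/mol at ωB97X-D/def2-TZVP and 28.6 kcal/mol at PBE0-D3(BJ)/def2-TZVP. The blind forecast of 23.0 kcal/mol for the barrier in free energy (low modes after Grimme, 1 M) above the separated molecules at PBE0-D3(BJ)/def2-TZVP//B3LYP-D3(BJ)/def2-SVP in the gas phase lies 5.6 kcal/mol under the calculated value. For the overall change from one side to the other, the calculation gives a -22.2 kcal/mol reaction energy between the separate, relaxed molecules of the two sides, in free energy (low modes after Grimme, 1 M) at PBE0-D3(BJ)/def2-TZVP//B3LYP-D3(BJ)/def2-SVP in the gas phase.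

Among the frontier orbitals, the gap from the HOMO of partner B to the LUMO of partner A at B3LYP-D3(BJ)/def2-SVP, 2.9 eV, is smaller than the gap from the HOMO of partner A to the LUMO of partner B at B3LYP-D3(BJ)/def2-SVP, 7.8 eV. The bond orders are of Wiberg's kind, in the IAO basis and the charges are IAO charges, at B3LYP-D3(BJ)/def2-SVP. How much charge has passed between the partners at the saddle point? Partner B has given up 0.11 e of charge at the transition state, and partner A has taken up 0.11 e of charge at the transition state. At the alkene terminus, C1 shows a charge of -0.40 e on C1 at the reactant end of the path and a charge of -0.25 e on C1 at the transition state. On the dipole, N9 shows a charge of -0.38 e on N9 at the reactant end of the path and a charge of -0.28 e on N9 at the transition state.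

How far have the bonds come at the saddle point? The two new bonds have a C5-C2 bond order of 0.41 and an N9-C1 bond order of 0.34. The bonds drawn double in the partners have a C5-N4 bond order of 1.33 and a C2-C1 bond order of 1.44. C5-C2 stands at 41% of its change in bond order, and N9-C1 stands at 35% of its change in bond order. The two forming bonds have made 38% of their change in bond order on average. The blind forecast that the transition state would be central does not hold: the transition state is early.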